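Student: How high is the barrier when methane adds across this aldehyde and enediol in a single step, and how far off was a forecast made from the drawings alone?

Let us begin with what the forecaster could see. It had the drawn structures, the list of bonds that change, the method and the medium. It had no energy, no length and no bond order from the calculation. To fix the names: partner A is `[CH4:7]`, which bears H7 and C7, and partner B is `[O:5]=[CH:11]C[CH:8]=[C:1](O)[OH:4]`, which bears C1, H4, O4, O5, C8 and C11.

Read the drawings yourself. In `O[C:1]([OH:4])=[CH:8]C[CH:11]=[O:5]` the carbon C1 bears two hydroxyl groups and a double bond to C8, and one methylene group further on stands the aldehyde carbon C11 with its oxygen O5. To reach `[CH3:7][CH:11]([OH:5])C[CH2:8][C:1](=[O:4])O`, three bonds form and two break. C11-C7 forms, C8-H7 forms and O5-H4 forms. C7-H7 breaks and O4-H4 breaks. C11-O5 drops to a single bond, C1-O4 rises to a double bond, and C8-C1 drops to a single bond. The reacting atoms form a ring of eight atoms at the transition state.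

Now the reasoning. The forecaster thought that everything would hinge on the methane bond to hydrogen, which it judged strong, nonpolar and lacking any neighbouring group that could stabilise the carbon left behind. The forecaster reasoned that the direction of electron flow was sensible, and that the proton passing between the two oxygen atoms should help by keeping O5 neutral. Still, it reasoned that a neutral closed-shell molecule could not take a hydrogen from methane easily, so it expected a very costly climb above a weakly bound complex. On the look of the saddle point, the forecaster argued that the step should release energy overall, yet that the cost of stretching the methane bond would govern the climb. It therefore expected a midway geometry, with H7 stretched away from C7 and still distant from C8.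

Now to what the calculation holds, starting with geometry. The methane bond begins with C7-H7 at 1.10 Å at the reactant end of the path, and the optimised saddle point has C7-H7 at 1.34 Å at the transition state. On that breaking bond, the forecast of 1.45 Å for C7-H7 came out 0.11 Å too long, which counts as a hit. The hydrogen's new contact is found as C8-H7 at 1.51 Å, on its way to C8-H7 at 1.11 Å at the product end of the path. The blind forecast of 1.40 Å for C8-H7 at the transition state came out 0.11 Å too short, which counts as a hit. The carbon-carbon contact and the travelling proton complete the ring, with C11-C7 at 2.17 Å and O5-H4 at 1.05 Å.

How far has each bond come? A convention is needed here: by bond order is meant the Wiberg bond order in the IAO basis, by charge the IAO charge, at B3LYP-D3(BJ)/def2-SVP. For the proton between the oxygen atoms, O4-H4 has made 74% of its change in bond order at the transition state, and O5-H4 has made 73% of its change in bond order. For the bonds at methane, C7-H7 has made 49% of its change in bond order, while C8-H7 has made 40% of its change in bond order and C11-C7 has made 37% of its change in bond order. Over the whole set, on average the several forming and breaking bonds stand at 55% of their change in bond order. As to the place of the saddle point on the path, the blind forecast that the transition state would be central holds: this is a central transition state.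

Last comes the energy, and again a convention: what follows is electronic energy at ωB97M-V/def2-TZVP on geometries from B3LYP-D3(BJ)/def2-SVP in the gas phase wherever nothing else is named, with each barrier counted from the complex of the two partners. The two ends of the path are separated by a reaction energy of -30.3 kcal/mol in electronic energy between the minima at the two ends of the path at ωB97M-V/def2-TZVP//B3LYP-D3(BJ)/def2-SVP in the gas phase. A second functional on the same geometries yields a 52.1 kcal/mol barrier in electronic energy above the complex of the two partners at M06-2X/def2-TZVP//B3LYP-D3(BJ)/def2-SVP in the gas phase. The climb your question asks about comes out as a 52.2 kcal/mol barrier in electronic energy above the complex of the two partners at ωB97M-V/def2-TZVP//B3LYP-D3(BJ)/def2-SVP in the gas phase. Against that number, the blind forecast of 76.0 kcal/mol for the barrier in electronic energy above the complex of the two partners at ωB97M-V/def2-TZVP//B3LYP-D3(BJ)/def2-SVP in the gas phase came out 23.8 kcal/mol too high.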